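In the reactant of `CS[C:4]([O:7][C@@H:8](C(F)(F)F)[CH2:3]C)=[S:5]>>C/[CH:3]=[CH:8]\C(F)(F)F.CS[C:4](=[O:7])[SH:5]`, C8 carries the trifluoromethyl group and the oxygen O7, and its neighbour C3 carries a methyl group and the hydrogen H3. O7 links C8 to C4, which bears a methylthio group and the doubly bonded sulfur S5. H3-S5 forms, H3-C3 breaks and C8-O7 breaks. C3-C8 rises to a double bond, O7-C4 rises to a double bond, and C4-S5 drops to a single bond. At the transition state the reacting atoms form a ring of six atoms.

As drawn, from left to right, this step is a Chugaev elimination.

The forecaster reasoned that a rigid cyclic arrangement would cost energy. The soft, polarizable thiocarbonyl sulfur should be a good hydrogen acceptor, and the weak carbon-oxygen bond should ease the step. The trifluoromethyl group was expected to destabilize positive character developing at C8 and to raise the barrier. The cis alkene should add to the barrier as well. The forecaster expected carbonyl formation to be a strong driving force. The step should be exothermic, with the cis alkene and the trifluoromethyl group on an alkene carbon taking back part of the gain.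

For the numbers that now follow, energies are given in electronic energy at ωB97M-V/def2-TZVP//B3LYP-D3(BJ)/def2-SVP in the gas phase, unless something else is named, and a barrier is counted from the reactant at its lowest located minimum. The calculation assigns the step a barrier of 47.7 kcal/mol in electronic energy above the reactant at its lowest located minimum at ωB97M-V/def2-TZVP//B3LYP-D3(BJ)/def2-SVP in the gas phase. The blind forecast of 38.0 kcal/mol for the barrier in electronic energy above the reactant at its lowest located minimum at ωB97M-V/def2-TZVP//B3LYP-D3(BJ)/def2-SVP in the gas phase lies 9.7 kcal/mol under the calculated value.

Zero-point energy comes next, with a barrier of 43.5 kcal/mol in electronic energy with zero-point energy above the reactant at its lowest located minimum at ωB97M-V/def2-TZVP//B3LYP-D3(BJ)/def2-SVP in the gas phase. Thermal terms then lead to a barrier of 43.4 kcal/mol in enthalpy above the reactant at its lowest located minimum at ωB97M-V/def2-TZVP//B3LYP-D3(BJ)/def2-SVP in the gas phase. The free energy stands at a barrier of 44.3 kcal/mol in free energy (harmonic, 1 atm) above the reactant at its lowest located minimum at ωB97M-V/def2-TZVP//B3LYP-D3(BJ)/def2-SVP in the gas phase. Going from electronic energy to free energy (harmonic, 1 atm) at B3LYP-D3(BJ)/def2-SVP in the gas phase lowers the barrier, counted from the reactant at its lowest located minimum, by 3.4 kcal/mol.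

In the treatment of low modes after Grimme, each vibration's entropy lies between that of a harmonic oscillator and that of a free rotor, closer to the rotor the softer the vibration, while zero-point energy and enthalpy stay harmonic. This treatment yields a barrier of 43.8 kcal/mol in free energy (low modes after Grimme, 1 atm) above the reactant at its lowest located minimum at ωB97M-V/def2-TZVP//B3LYP-D3(BJ)/def2-SVP in the gas phase. The other standard state comes with a barrier of 44.3 kcal/mol in free energy (harmonic, 1 M) above the reactant at its lowest located minimum at ωB97M-V/def2-TZVP//B3LYP-D3(BJ)/def2-SVP in the gas phase and a barrier of 43.8 kcal/mol in free energy (low modes after Grimme, 1 M) above the reactant at its lowest located minimum at ωB97M-V/def2-TZVP//B3LYP-D3(BJ)/def2-SVP in the gas phase.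

A second starting point of the count gives a barrier of 47.1 kcal/mol in electronic energy above the minimum at the reactant end of the path at ωB97M-V/def2-TZVP//B3LYP-D3(BJ)/def2-SVP in the gas phase.

The step leads on to its products. The path has a 7.3 kcal/mol reaction energy in electronic energy between the minima at the two ends of the path at ωB97M-V/def2-TZVP//B3LYP-D3(BJ)/def2-SVP in the gas phase. The same path shows a 7.4 kcal/mol reaction energy in electronic energy between the minima at the two ends of the path at B3LYP-D3(BJ)/def2-SVP in the gas phase. The two sides have a 12.4 kcal/mol reaction energy in electronic energy between the separate, relaxed molecules of the two sides at ωB97M-V/def2-TZVP//B3LYP-D3(BJ)/def2-SVP in the gas phase. The blind forecast of -4.0 kcal/mol for the reaction energy in electronic energy between the separate, relaxed molecules of the two sides at ωB97M-V/def2-TZVP//B3LYP-D3(BJ)/def2-SVP in the gas phase lies 16.4 kcal/mol under the calculated value.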